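`Cl[C:6]#[N+:7][O-:8].COC(=O)c1cccc(/[CH:4]=[N:2]/C)c1>>COC(=O)c1cccc([C@H:4]2[O:8][N:7]=[C:6](Cl)[N:2]2C)c1`

`Br[C:6]#[N+:7][O-:8].COC(=O)c1cccc(/[CH:4]=[N:2]/C)c1>>COC(=O)c1cccc([C@H:4]2[O:8][N:7]=[C:6](Br)[N:2]2C)c1`

Each of the two reactions drawn here, read from left to right, is a 1,3-dipolar cycloaddition of a nitrile oxide to an imine.

The imine is the same in both reactions: a benzene ring carries a methyl ester and, meta to it, the imine carbon C4, which bears one hydrogen and is doubly bonded to N2, and N2 carries a methyl group. The three-atom chain of the nitrile oxide is also common to both: C6 is triply bonded to N7, N7 has the formal positive charge, and O8, singly bonded to N7, has the formal negative charge. Two bonds form in each reaction: C6-N2 joins the carbon end of the chain to the imine nitrogen, and O8-C4 joins the oxygen end to the imine carbon. No bond breaks as drawn. C6-N7 drops to a double bond, and N2-C4 drops to a single bond. The one group that is changed sits on C6: a chlorine atom in the chloro member, a bromine atom in the bromo member. It is attached directly to an atom that gains a bond. The ester group stands further off, on the benzene ring. Each product is a neutral five-membered ring of C4, O8, N7, C6 and N2, with a double bond between N7 and C6. In that ring C6 keeps its halogen, N2 its methyl group, and C4 its hydrogen and the ester-bearing benzene ring. C4 is a stereocentre in both products as drawn.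

Two barriers that lie 1.0 kcal/mol or less apart count as too close to call; both members' barriers are counted from the separated molecules; both kinds of energy are computed on one set of geometries, optimised at B3LYP-D3(BJ)/def2-SVP, with the harmonic frequencies from there; all barriers here come from one level, B3LYP-D3(BJ)/def2-SVP, in the gas phase; 298.15 K and 1 atm, ideal gas, are the conditions of the free energies; at the saddle point the two molecules move as one: of two molecules' translation and rotation only one molecule's is left, and the free energy counts that loss where the electronic energy does not.

In electronic energy, the chloro member has a barrier of 2.0 kcal/mol and the bromo member one of 3.6 kcal/mol; the gap is 1.6 kcal/mol, and the lower barrier is the chloro member's.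

The chloro member's barrier stands at 15.5 kcal/mol and the bromo member's at 15.7 kcal/mol in free energy; the gap, 0.2 kcal/mol, is too close to call.

Going from electronic energy to free energy, the barrier of the chloro member moves by +13.5 kcal/mol, that of the bromo member by +12.1 kcal/mol; the bromo member's barrier less the chloro member's makes a gap of +1.6 kcal/mol before the change and of +0.2 kcal/mol after, a move of 1.4 kcal/mol.

For the 71 pairs counted in this class, which 63 reactions make up, a gap moves by 0.8 kcal/mol in the median where a barrier moves by 13.1 kcal/mol (sizes alone), and by 1.5 kcal/mol or less in eight pairs of ten; 60 of the pairs have a gap that is called in electronic energy: in free energy the order is kept in 46 of these, turned round in none and too close to call in 14; this pair is one of those counted.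

With a further pair of the class in view, the gap in free energy is estimated as the gap in electronic energy, plus or minus 1.5 kcal/mol in eight cases of ten; a single barrier is another matter: its median move, 13.1 kcal/mol, is at least twice the gap's, 0.8 kcal/mol; what is counted is what the change of the kind of energy does to a pair's gap, not the error of the harmonic treatment.

This pair's gap moves by 1.4 kcal/mol, within the allowance of 1.5 kcal/mol; the order of the two is called in electronic energy and too close to call in free energy.

How often such an estimate holds was counted on some computed cases of the class; for further cases it may hold less often.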